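`CO[C:1]([O:3][C@@H:4](C1CC1)[CH:9]=[CH2:6])=[CH2:7]>>CO[C:1](=[O:3])[CH2:7][CH2:6]/[CH:9]=[CH:4]/C1CC1`

`CCC(=O)[C@H:4]([CH:9]=[CH2:6])[O:3][C:1](OC)=[CH2:7]>>CCC(=O)/[CH:4]=[CH:9]/[CH2:6][CH2:7][C:1](OC)=[O:3]`

The pair shown is made of two reactions of a single class: from left to right as drawn, a Claisen-type [3,3]-sigmatropic rearrangement of an allyl vinyl or allyl aryl ether, sulfide or amine each time.

A single group separates the two structures: the cyclopropyl member carries a cyclopropyl group on C4, and the propanoyl member carries a propanoyl group there. On the left-hand side of each reaction stands an ether. Its O3 links C4 to C1; C1 also bears a methoxy group and a double bond to the methylene end C7, and C4 bears C9, which is double-bonded to the methylene end C6. On the right-hand side stands a methyl ester: C1 is its carbonyl carbon, joined through C7 and C6 to C9, and C9 is double-bonded to C4 in a trans alkene. In both members the right-hand side has the new bond C7-C6 and has lost O3-C4. C1-O3 rises to a double bond, C4-C9 rises to a double bond, C7-C1 drops to a single bond and C9-C6 drops to a single bond. The changed group sits directly on C4, an atom whose bonds change. On the left-hand side C4 holds it beside O3 and C9; on the right-hand side it is a substituent of the alkene at C4. The cyclopropyl group is attached through a carbon of its three-membered ring, the propanoyl group through its carbonyl carbon.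

What is compared throughout is the reaction energy at B3LYP-D3(BJ)/def2-SVP in the gas phase; the four numbers rest on the structures optimised at B3LYP-D3(BJ)/def2-SVP, on which the harmonic frequencies are computed at the same level; either member's reaction energy is a difference between the reactant and the product, each at its lowest located minimum: right-hand side less left-hand side; two reaction energies within 1.0 kcal/mol of each other are too close to call; otherwise the more negative one is named as the lower; a molecule's zero-point-corrected energy takes in, beside the electronic energy, the energy that its harmonic vibrations keep at absolute zero.

Taken in electronic energy, the reaction energy is -36.7 kcal/mol in the cyclopropyl member's case and -38.9 kcal/mol in the propanoyl member's; the propanoyl member's reaction energy is the lower of the two, by 2.2 kcal/mol.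

The reaction energies in the zero-point-corrected energy are -35.9 kcal/mol (the cyclopropyl member) and -37.9 kcal/mol (the propanoyl member); the difference comes to 2.0 kcal/mol, and the lower value belongs to the propanoyl member.

The difference, the propanoyl member's reaction energy less the cyclopropyl member's, is what a formal exchange would cost or give: the propanoyl member's reaction forwards together with the cyclopropyl member's backwards.

As the kind of energy changes, the cyclopropyl member's reaction energy shifts by +0.8 kcal/mol, the propanoyl member's by +1.0 kcal/mol; the difference between the two changes by 0.2 kcal/mol, from -2.2 kcal/mol to -2.0 kcal/mol.

For this class the count runs over 1,477 pairs, which draw on 1,515 reactions: 0.2 kcal/mol is the median size of a difference's change, 0.4 kcal/mol that of a reaction energy's shift; in eight pairs out of ten the change is 0.4 kcal/mol or less; a lower member is named in electronic energy in 1,083 pairs; in the zero-point-corrected energy that member stays lower in 1,047, gives way in none, and the call is too close in 36; this pair was itself counted.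

In the case of one more pair from this class, the difference in electronic energy is kept as the estimate in the zero-point-corrected energy, with 0.4 kcal/mol either way covering eight cases out of ten; of the 1,083 ranked pairs the ranking survives in 1,047; the 0.2 kcal/mol of a difference compares with 0.4 kcal/mol for a reaction energy on its own: at least double; whether the harmonic treatment is right in itself, these counts do not say.

Held against that rule, this pair's difference changes by 0.2 kcal/mol, within the rule's 0.4 kcal/mol; in electronic energy as in the zero-point-corrected energy, the lower reaction energy belongs to the propanoyl member.

How often such an estimate holds was counted on some computed cases of the class; for further cases it may hold less often.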